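In `C1C[N+:2]([O-:6])=[CH:4]C1.C/[CH:8]=[N:7]/C>>C[C@H:8]1[C@@H:4]2CCC[N:2]2[O:6][N:7]1C`, you have to make two new bonds, C4-C8 and O6-N7. As drawn, from left to right, this step is a 1,3-dipolar cycloaddition of a nitrone to an imine. This way round is one of two ways in which these two partners could add; calculation alone does not settle which way such partners take in an experiment.

What are you looking at on the left? The first partner is `[O-:6][N+:2]1=[CH:4]CCC1`, a cyclic nitrone, whose ring of five atoms holds N2, C4 and three methylene groups. N2 bears a formal positive charge. O6 is bonded to N2 alone and bears a formal negative charge. C4 is double-bonded to N2 and carries one hydrogen. The second partner is `C/[CH:8]=[N:7]/C`, an open-chain imine with a double bond between C8 and N7. C8 carries a methyl group and one hydrogen, and N7 carries a methyl group.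

And what must give way to the new bonds? C4-N2 drops to a single bond, and C8-N7 drops to a single bond.

What do you have on the right? It is `C[C@H:8]1[C@@H:4]2CCC[N:2]2[O:6][N:7]1C`, a neutral bicycle with no formal charges on N2 or O6. Its new ring of five atoms runs N2, O6, N7, C8, C4 and shares the C4-N2 bond with the old ring. O6 now stands between two nitrogens. C4 and C8 are both stereocentres as drawn.

Electronic energies in the gas phase are used throughout; reaction energies are differences between the separate, relaxed molecules of the two sides; one set of geometries, optimised at B3LYP-D3(BJ)/def2-SVP, serves both levels. This step's reaction energy is 6.1 kcal/mol at B3LYP-D3(BJ)/def2-SVP and 2.2 kcal/mol at ωB97M-V/def2-TZVP, a shift of -3.9 kcal/mol. Within the class, over 73 counted steps, the same change of level shifts the reaction energy by -2.9 kcal/mol in the median, by -5.4 kcal/mol to -1.5 kcal/mol in eight of ten; not among those counted, this step lies inside that span. With a further step of this class in hand, take 2.9 kcal/mol off its reaction energy at B3LYP-D3(BJ)/def2-SVP to estimate the one at ωB97M-V/def2-TZVP, usually to within 2.5 kcal/mol, that span's farthest reach from its median; that margin is on the change of level alone. For this step the rule yields 6.1 kcal/mol less 2.9 kcal/mol, that is 3.2 kcal/mol; the calculation at ωB97M-V/def2-TZVP has 2.2 kcal/mol, a gap of 1.0 kcal/mol, inside the margin.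

How often such an estimate holds was counted on some computed cases of the class; for further cases it may hold less often.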